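Start with what sits on the reacting carbons. In `C[C:3](F)=[C:4]=O` the carbon C3 carries a methyl group and a fluorine, and it is doubly bonded to C4, which in turn is doubly bonded to oxygen. The other molecule, `C1[CH:8]=[CH:6]1`, is a three-membered ring: C8 and C6 share the double bond, each bears one hydrogen, and a single methylene carbon bridges them.

The product `C[C@@:3]1(F)[C:4](=O)[C@H:8]2C[C@@H:6]12` tells which bonds must be made. C3-C6 forms and C4-C8 forms, so a four-membered ring closes. C3-C4 drops to a single bond, and C8-C6 drops to a single bond as well. The carbonyl oxygen stays on C4, methyl and fluorine stay on C3, and the old three-membered ring survives, now sharing its C8-C6 edge with the new ring.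

All structures along this step, the two starting molecules, the saddle point and the product, were optimised at B3LYP-D3(BJ)/def2-SVP in the gas phase; the remaining levels are single points on those structures. What is open for a chemist reading such a result? How high is the barrier at the level that found the geometries? What do the other levels say for the same step? And by how much does each differ from the geometry's own level?

A word on conventions before any energy: unless something else is named, an energy here is an electronic energy at B3LYP-D3(BJ)/def2-SVP in the gas phase, and a barrier is counted from the separated molecules.

For the climb to the saddle point, with the saddle point and the minima on both sides kept as optimised at B3LYP-D3(BJ)/def2-SVP, the barrier in electronic energy above the separated molecules in the gas phase comes to 2.1 kcal/mol at B3LYP-D3(BJ)/def2-SVP, 5.8 kcal/mol at B3LYP/6-31G(d) and 7.2 kcal/mol at ωB97M-V/def2-TZVP.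

Next, the energy of the whole step. The geometry's own level gives a reaction energy of -67.2 kcal/mol in electronic energy between the separate, relaxed molecules of the two sides at B3LYP-D3(BJ)/def2-SVP in the gas phase. The single points with the second level yield a reaction energy of -63.6 kcal/mol in electronic energy between the separate, relaxed molecules of the two sides at B3LYP/6-31G(d)//B3LYP-D3(BJ)/def2-SVP in the gas phase. With the third level the result is a reaction energy of -69.0 kcal/mol in electronic energy between the separate, relaxed molecules of the two sides at ωB97M-V/def2-TZVP//B3LYP-D3(BJ)/def2-SVP in the gas phase.

Now the differences in the barrier, taken in the same order of levels. Set against B3LYP-D3(BJ)/def2-SVP, B3LYP/6-31G(d)//B3LYP-D3(BJ)/def2-SVP raises the barrier, counted from the separated molecules, by 3.7 kcal/mol, both in electronic energy in the gas phase. Set against B3LYP-D3(BJ)/def2-SVP, ωB97M-V/def2-TZVP//B3LYP-D3(BJ)/def2-SVP raises the barrier, counted from the separated molecules, by 5.1 kcal/mol, both in electronic energy in the gas phase.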